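Study note to self. The forecaster saw the structures, the bonds that change, the level, the medium and what was asked, and it saw no number of the calculation. The step as drawn: `[C@H]1(CCN(C[C@@H]1O)C)c1c2c(c(cc1O)O)[C:8](=[CH:2][C@H](Oc1cccc(Cl)c1)O2)[O:9][CH2:6][CH:4]=[CH2:1]>>c12c(O)cc(O)c([C@@H]3CCN(C[C@@H]3O)C)c1O[C@@H](Oc1cccc(c1)Cl)[C@H:2]([C:8]2=[O:9])[CH2:1][CH:4]=[CH2:6]`. The change drawn is a Claisen rearrangement of an allyl enol ether. Reading the drawing: in the reactant C2 and C8 share a double bond in the ring, C8 carries O9, and O9 carries the allyl chain C6, C4, C1. C2 sits next to the acetal carbon that bears the chlorophenoxy group. In the product C1 is bonded to C2, O9 is the ketone oxygen on C8, and the double bond of the chain lies between C4 and C6. So C1-C2 forms and C6-O9 breaks.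

The forecaster reasoned from the unsubstituted allyl vinyl ether and expected a barrier slightly below that parent. It thought the aryl ring on C8 would cost a little in the reactant but would favour the developing ketone. The neighbouring phenol hydroxyl group should make a weak contact with O9 through its hydrogen, and that contact should tighten as O9 gains carbonyl character and negative charge. That contact should help the transition state more than the reactant and should pull the carbon-oxygen cleavage ahead. The aryloxy group on the acetal carbon was expected to cost a little and to offset part of that gain. The forecaster pictured a somewhat dissociative transition state, with C6-O9 stretched and C1-C2 long.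

Now the calculation. Behind both geometries and energies stands OrbMol v2, which is a neural network potential. From here on, values are gas-phase electronic energy, measured from the starting minimum. The climb comes out as a barrier of 26.4 kcal/mol. The blind forecast of 27.0 kcal/mol for the barrier lies 0.6 kcal/mol over the calculated value. For the step as a whole there is a -26.2 kcal/mol reaction energy from the first minimum to the last. A single initial conformer lies behind the barrier.

Next, the saddle point itself, bond by bond. Wiberg bond orders stem from GFN2-xTB. The allyl chain carries a C4-C6 bond order of 1.37 in the transition state and a C1-C4 bond order of 1.56. On the ring side stand a C8-C2 bond order of 1.43 and an O9-C8 bond order of 1.31. The two bonds drawn as forming and breaking carry a C1-C2 bond order of 0.30 and a C6-O9 bond order of 0.45.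

Now the lengths of those two bonds. The breaking bond shows C6-O9 measuring 1.43 Å in the path's first minimum and C6-O9 at 1.91 Å in the transition state. The guess of 2.05 Å for C6-O9 is 0.14 Å longer than the calculated value. The forming bond shows a C1-C2 distance of 1.53 Å at the end of the path and C1-C2 at 2.29 Å at the saddle point. The forecast of 2.35 Å for C1-C2 is 0.06 Å longer than the calculated value. The potential was trained to match ωB97M-V in def2-TZVPD. The energy of the saddle point was lowered by three tenths of a kcal/mol, a shift fitted to DFT on similar steps. A hydrogen bond that is not drawn joins a hydroxyl hydrogen to O9 at all three points.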